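`[CH2:2]=[CH:3][CH:1]=[CH2:5].C/[CH:6]=[CH:4]/C=O`

Before any energy enters, what do the drawn structures settle? In both reactions the chain C2, C3, C1, C5 of a diene meets the alkene C6-C4 of `C/[CH:6]=[CH:4]/C=O`. C6 carries a methyl group and C4 an aldehyde group. C2-C6 and C5-C4 form, and a ring of six atoms closes. C3-C1 rises to a double bond, while C2-C3, C1-C5 and C6-C4 drop to single bonds.

What, then, differs? One group, and it sits on C5, a diene terminus that takes part in a new bond. The diene `[CH2:2]=[CH:3][CH:1]=[CH2:5]` has hydrogen on C5; the diene `C=C/C=C/OC` has a methoxy group there.

What would one expect from the structures alone? The forecaster reasoned that a lone pair on oxygen would donate into the diene. It expected this to raise the filled frontier orbital and to put extra electron density on the opposite terminus, C2. That should strengthen the interaction with C6, where the forecaster expected the empty frontier orbital of the enal to be largest. The forecaster expected the methoxy member to have the lower barrier and guessed a size for the gap. Unless something else is named, an energy here is an electronic energy at ωB97M-V/def2-TZVP on geometries from B3LYP-D3(BJ)/def2-SVP in the gas phase, and a barrier is counted from the separated molecules. The blind forecast that the methoxy member would have the lower barrier holds: the barrier in electronic energy above the separated molecules at ωB97M-V/def2-TZVP//B3LYP-D3(BJ)/def2-SVP in the gas phase for the methoxy member, 18.1 kcal/mol, is lower than that for the hydrogen member, 19.7 kcal/mol. On the size of the gap, the blind forecast of 3.0 kcal/mol for the gap by which the methoxy member would lie below the other, both barriers taken in electronic energy above the separated molecules at ωB97M-V/def2-TZVP//B3LYP-D3(BJ)/def2-SVP in the gas phase, came out 1.4 kcal/mol too large, which counts as a hit. In the calculation, the barrier in electronic energy above the separated molecules at ωB97M-V/def2-TZVP//B3LYP-D3(BJ)/def2-SVP in the gas phase of the methoxy member lies 1.6 kcal/mol below that of the hydrogen member.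

Two numbers for the barriers leave the transition states unexamined. By bond order is meant the Wiberg bond order in the IAO basis, at B3LYP-D3(BJ)/def2-SVP. The methoxy group stands on C5. How far has C5-C4, the bond at that atom, come at each transition state? The share of its change in bond order that C5-C4 has made at the transition state of the hydrogen member, 27%, is larger than that at the transition state of the methoxy member, 16%. And what of C2-C6, and of the mean over both forming bonds? The two members are about the same in the mean share of their change in bond order that the two forming bonds have made and the share of its change in bond order that C2-C6 has made, all at the transition state. Which bond is further along within each member? At the transition state of the hydrogen member, C5-C4 is less advanced than C2-C6, and C2-C6 is further along than C5-C4 at the transition state of the methoxy member. How evenly do the two bonds change? The synchronicity at the transition state of the hydrogen member, 0.74, is larger than that at the transition state of the methoxy member, 0.50. Where on the path does each saddle point stand? The transition state is early in both members.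

Where does each step end? The reaction energy in electronic energy between the separate, relaxed molecules of the two sides at ωB97M-V/def2-TZVP//B3LYP-D3(BJ)/def2-SVP in the gas phase for the hydrogen member, -42.2 kcal/mol, is lower than that for the methoxy member, -36.1 kcal/mol. How do the two barriers stand in the second set of energies from the calculation? The barrier in electronic energy above the separated molecules at B3LYP-D3(BJ)/def2-SVP in the gas phase for the hydrogen member, 12.9 kcal/mol, is higher than that for the methoxy member, 10.3 kcal/mol.

Does the share of C5-C4 at the transition state go along with the barrier in this pair? In this pair the lower barrier in electronic energy above the separated molecules at ωB97M-V/def2-TZVP//B3LYP-D3(BJ)/def2-SVP in the gas phase goes with the smaller share of its change in bond order that C5-C4 has made at the transition state.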